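Which bonds have to be made and broken in `CC(=O)[N-:4][N+:3](C)=[CH2:6].C/[CH:1]=[CH:5]\[N+](=O)[O-]>>CC(=O)[N:4]1[N:3](C)[CH2:6][C@H:1](C)[C@@H:5]1[N+](=O)[O-]`? C6-C1 forms and N4-C5 forms. C6-N3 drops to a single bond, and C1-C5 drops to a single bond. Now read the right-hand side: the product carries a five-membered ring that holds both nitrogens. On the left, N3 has a positive formal charge and N4 a negative one; on the right, both are neutral. C5 bears the nitro group, C1 the methyl group, and N4 the acetyl group.

The step drawn here, read from left to right, is a 1,3-dipolar cycloaddition of an azomethine imine to an alkene.

The transition state in the calculation has the exo shape. So what do you want to know about it? How high is the climb to that saddle point? Does the number stay put when you swap one kind of energy for another? Does it stay put when you swap the level of theory, or surround the molecules with a medium?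

Keep one thing in mind as you listen: every barrier below belongs to one and the same saddle point. To keep us speaking one language, unless the sentence names something else, read every energy as electronic energy at ωB97M-V/def2-TZVP on geometries from B3LYP-D3(BJ)/def2-SVP in the gas phase and every barrier as measured from the separated molecules. On that footing the step has a barrier that comes to 10.2 kcal/mol in electronic energy above the separated molecules at ωB97M-V/def2-TZVP//B3LYP-D3(BJ)/def2-SVP in the gas phase.

What happens when you start adding terms? Take the zero-point energy, and the step has a barrier that comes to 11.6 kcal/mol in electronic energy with zero-point energy above the separated molecules at ωB97M-V/def2-TZVP//B3LYP-D3(BJ)/def2-SVP in the gas phase. Go on to enthalpy, and you find a barrier that comes to 11.1 kcal/mol in enthalpy above the separated molecules at ωB97M-V/def2-TZVP//B3LYP-D3(BJ)/def2-SVP in the gas phase. With free energy, the calculation arrives at a barrier that comes to 25.3 kcal/mol in free energy (harmonic, 1 atm) above the separated molecules at ωB97M-V/def2-TZVP//B3LYP-D3(BJ)/def2-SVP in the gas phase. Treat the low modes differently, and you read a barrier that comes to 25.5 kcal/mol in free energy (low modes after Grimme, 1 atm) above the separated molecules at ωB97M-V/def2-TZVP//B3LYP-D3(BJ)/def2-SVP in the gas phase.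

And the standard state? A standard state is the reference concentration that every dissolved species is taken to have when its free energy is counted. On that count the harmonic treatment gives a barrier that comes to 23.4 kcal/mol in free energy (harmonic, 1 M) above the separated molecules at ωB97M-V/def2-TZVP//B3LYP-D3(BJ)/def2-SVP in the gas phase. The low-mode treatment gives a barrier that comes to 23.6 kcal/mol in free energy (low modes after Grimme, 1 M) above the separated molecules at ωB97M-V/def2-TZVP//B3LYP-D3(BJ)/def2-SVP in the gas phase.

Now back to electronic energy, and let us change the method alone. What does each level give? Keeping the structures of the saddle point and of the minima on both sides as B3LYP-D3(BJ)/def2-SVP gave them, the barrier in electronic energy above the separated molecules in the gas phase is 2.5 kcal/mol at B3LYP-D3(BJ)/def2-SVP, 7.5 kcal/mol at M06-2X/6-311+G(d,p), 5.9 kcal/mol at PBE0-D3(BJ)/def2-TZVP, 8.6 kcal/mol at ωB97X-D/6-311+G(d,p) and 10.2 kcal/mol at ωB97M-V/def2-TZVP. Take the shifts one at a time. From B3LYP-D3(BJ)/def2-SVP to M06-2X/6-311+G(d,p)//B3LYP-D3(BJ)/def2-SVP the barrier, counted from the separated molecules, rises by 5.0 kcal/mol; both barriers are in electronic energy in the gas phase. Next, from B3LYP-D3(BJ)/def2-SVP to PBE0-D3(BJ)/def2-TZVP//B3LYP-D3(BJ)/def2-SVP the barrier, counted from the separated molecules, rises by 3.4 kcal/mol; both barriers are in electronic energy in the gas phase. Then, from B3LYP-D3(BJ)/def2-SVP to ωB97X-D/6-311+G(d,p)//B3LYP-D3(BJ)/def2-SVP the barrier, counted from the separated molecules, rises by 6.1 kcal/mol; both barriers are in electronic energy in the gas phase.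

What about the medium? Going from the gas phase to a conductor-like polarizable continuum model of acetonitrile at B3LYP-D3(BJ)/def2-SVP, in electronic energy, raises the barrier, counted from the separated molecules, by 1.9 kcal/mol. Next, going from the gas phase to the SMD (solvation model based on density) continuum model of acetonitrile at B3LYP-D3(BJ)/def2-SVP, in electronic energy, raises the barrier, counted from the separated molecules, by 1.4 kcal/mol. Then, going from the gas phase to a conductor-like polarizable continuum model of toluene at B3LYP-D3(BJ)/def2-SVP, in electronic energy, raises the barrier, counted from the separated molecules, by 1.2 kcal/mol. Finally, going from the gas phase to the SMD (solvation model based on density) continuum model of toluene at B3LYP-D3(BJ)/def2-SVP, in electronic energy, raises the barrier, counted from the separated molecules, by 1.3 kcal/mol.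

Where does the step lead?

The path has a -41.1 kcal/mol reaction energy in electronic energy between the minima at the two ends of the path at B3LYP-D3(BJ)/def2-SVP in the gas phase. It also has a -47.1 kcal/mol reaction energy in electronic energy between the minima at the two ends of the path at ωB97M-V/def2-TZVP//B3LYP-D3(BJ)/def2-SVP in the gas phase.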